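Start with the frontier orbitals of the two molecules in this step: `CC[N+:8](=[CH2:2])[O-:6].CC/[CH:7]=[N:3]/C>>CC[N:8]1[CH2:2][N:3](C)[C@@H:7](CC)[O:6]1`. Partner A is `[CH2:2]=[N+:8]([O-:6])CC`, which bears C2, O6 and N8, and partner B is `CC/[CH:7]=[N:3]/C`, which bears N3 and C7. Partner A comes with the HOMO of partner A at -6.1 eV at B3LYP-D3(BJ)/def2-SVP and the LUMO of partner A at -0.7 eV at B3LYP-D3(BJ)/def2-SVP. Partner B comes with the HOMO of partner B at -6.7 eV at B3LYP-D3(BJ)/def2-SVP and the LUMO of partner B at 0.0 eV at B3LYP-D3(BJ)/def2-SVP. Which pairing of a filled and an empty orbital lies closer? The gap from the HOMO of partner A to the LUMO of partner B at B3LYP-D3(BJ)/def2-SVP, 6.1 eV, and the gap from the HOMO of partner B to the LUMO of partner A at B3LYP-D3(BJ)/def2-SVP, 6.0 eV, are about the same.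

As drawn, from left to right, this step is a 1,3-dipolar cycloaddition of a nitrone to an imine.

Now the drawing, atom by atom. In partner A, C2 is the methylene end, double bonded to N8. N8 also carries an ethyl group and O6, and it bears the formal positive charge, while O6 bears the formal negative one. In partner B, C7 carries an ethyl group and a hydrogen and is double bonded to N3, which carries a methyl group. Two bonds form: C2-N3 and O6-C7. That closes a five-membered ring of N8, C2, N3, C7 and O6. C2-N8 drops to a single bond, and N3-C7 drops to a single bond too. Open questions for me: do the two new bonds grow in concert, or does one run ahead? Where on the path does the saddle point lie? How high is the climb, and where does the step end?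

Geometry comes next. The saddle point shows C2-N3 at 2.04 Å and O6-C7 at 1.97 Å at the transition state. The finished ring has C2-N3 measuring 1.46 Å at the product end of the path and O6-C7 measuring 1.44 Å.

How far has each bond come? Bond orders are Wiberg bond orders in the IAO basis and charges are IAO charges, at B3LYP-D3(BJ)/def2-SVP. The new contacts carry a C2-N3 bond order of 0.43 at the transition state and an O6-C7 bond order of 0.42. C2-N3 stands at 44% of its change in bond order, and O6-C7 stands at 45% of its change in bond order. Among the bonds already present, the saddle point has a C2-N8 bond order of 1.39, an N3-C7 bond order of 1.46 and an N8-O6 bond order of 1.14. On the timing, along the path O6-C7 and C2-N3 change together, and the calculation has a synchronicity of 0.98 at the transition state. The transition state is central, and the path runs in one stage.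

The motion over the saddle point is worth a note as well: the structure has a single imaginary frequency of 415i cm-1. Of the stretching of the two forming bonds in the imaginary mode, C2-N3 makes up 60%.

Does charge move at the atoms of the C2-N3 contact? The carbon shows a charge of -0.28 e on C2 at the reactant end of the path, next to a charge of -0.12 e on C2 at the transition state. The nitrogen shows a charge of -0.28 e on N3 at the reactant end of the path, next to a charge of -0.33 e on N3 at the transition state.

Then the energy, and for my later self: unless the sentence names something else, read every energy as electronic energy at PBE0-D3(BJ)/def2-TZVP on geometries from B3LYP-D3(BJ)/def2-SVP in the gas phase and every barrier as measured from the separated molecules. The path computed for this step runs through the endo saddle point. How high is the climb? The calculation arrives at a 15.5 kcal/mol barrier at PBE0-D3(BJ)/def2-TZVP//B3LYP-D3(BJ)/def2-SVP in the gas phase, in electronic energy, above the separated molecules. And where does the step end? The ring closes with a -23.8 kcal/mol reaction energy at PBE0-D3(BJ)/def2-TZVP//B3LYP-D3(BJ)/def2-SVP in the gas phase, in electronic energy, between the separate, relaxed molecules of the two sides.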